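Here is what we have on the board: `c1coc(/[CH:4]=[CH:9]/[CH:6]=[CH2:3])c1.FC(F)[CH:8]=[O:7]>>FC(F)[C@H:8]1[CH2:3][CH:6]=[CH:9][C@H:4](c2ccco2)[O:7]1`. We start at the chain C3, C6, C9, C4. C3 is its methylene end, and C4 carries a 2-furyl group. C8 is the aldehyde carbon, double-bonded to O7, and it carries a difluoromethyl group. C3-C8 forms and C4-O7 forms. C6-C9 rises to a double bond, and C3-C6, C4-C9 and C8-O7 drop to single bonds. The product as drawn holds a six-membered ring.

Now we make our one change. The group on C4 becomes phenylthio, as in `[CH2:3]=[CH:6]/[CH:9]=[CH:4]/Sc1ccccc1`, and the partner stays `O=CC(F)F`. The change sits directly on C4, an atom that forms a new bond.

The forecaster reasoned that the group on C4 would govern the barrier through how well it stabilizes positive charge developing at that carbon. The forecaster argued that a sulfur lone pair directly on C4 should donate strongly. It expected the 2-furyl group to be a good donor too, acting one bond further away. One would expect the phenylthio member to have the lower barrier, with the 2-furyl member somewhat behind and still close.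

For our energies we agree on a convention: what follows is electronic energy at ωB97M-V/def2-TZVP on geometries from B3LYP-D3(BJ)/def2-SVP in the gas phase, with each barrier counted from the separated molecules, wherever nothing else is named. The blind forecast that the phenylthio member would have the lower barrier holds: the barrier in electronic energy above the separated molecules at ωB97M-V/def2-TZVP//B3LYP-D3(BJ)/def2-SVP in the gas phase for the 2-furyl member, 17.1 kcal/mol, is higher than that for the phenylthio member, 14.6 kcal/mol. The barrier in electronic energy above the separated molecules at ωB97M-V/def2-TZVP//B3LYP-D3(BJ)/def2-SVP in the gas phase of the phenylthio member lies 2.5 kcal/mol below that of the 2-furyl member. As for the size of that gap, the blind forecast of 1.5 kcal/mol for the gap by which the phenylthio member would lie below the other, both barriers taken in electronic energy above the separated molecules at ωB97M-V/def2-TZVP//B3LYP-D3(BJ)/def2-SVP in the gas phase, came out 1.0 kcal/mol too small, which counts as a hit.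

Next we turn to the transition states, and we fix our terms: by bond order is meant the Wiberg bond order in the IAO basis, by charge the IAO charge, at B3LYP-D3(BJ)/def2-SVP. The calculation has an exo transition state for both members, with the reacting atoms in a ring of six. On position along the path, the transition state is early in both members.

The varied group stands on C4. The bond we ask about next is C4-O7, and then C3-C8. We read that at the transition state of the 2-furyl member, C4-O7 is less advanced than C3-C8, and at the transition state of the phenylthio member, C4-O7 is less advanced than C3-C8. Now we set the two members side by side: the two members are about the same in the share of its change in bond order that C3-C8 has made, the share of its change in bond order that C4-O7 has made, the charge on C3, the charge on C8 and the charge on O7, all at the transition state.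

What sits on C4 itself? The charge on C4 at the transition state of the phenylthio member, -0.14 e, is more negative than that at the transition state of the 2-furyl member, -0.03 e.

Where does the step end? The reaction energy in electronic energy between the separate, relaxed molecules of the two sides at ωB97M-V/def2-TZVP//B3LYP-D3(BJ)/def2-SVP in the gas phase for the 2-furyl member, -30.6 kcal/mol, is higher than that for the phenylthio member, -33.9 kcal/mol.

We finish with a second pair of barriers, where the barrier in electronic energy above the separated molecules at B3LYP-D3(BJ)/def2-SVP in the gas phase for the phenylthio member, 7.0 kcal/mol, is lower than that for the 2-furyl member, 10.9 kcal/mol.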